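In `C[C:6](C)=[N:7]/[CH:5]=[CH:8]/N` the reacting atoms make a chain: C6, N7, C5, C8. C6 carries two methyl groups and is drawn with a double bond to N7. N7 is joined by a single bond to C5, which bears one hydrogen. C5 is drawn with a double bond to C8, and C8 bears one hydrogen and an amino group.

What has to happen to reach `C[C:6]1(C)[N:7]=[CH:5][CH:8]1N`? The two ends of the chain are joined: C6-C8 forms. Along the chain the drawn bonds trade places. C6-N7 drops to a single bond, C5-N7 rises to a double bond, and C5-C8 drops to a single bond. The methyl groups stay on C6 and the amino group stays on C8, on either side of the new bond.

What shape does the saddle point take? The four reacting atoms form a ring of four atoms there.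

Where do the geometries come from? The saddle point and the minima on both sides of it were optimised at B3LYP-D3(BJ)/def2-SVP in the gas phase, and every other level is a single point on those geometries. A convention is needed for the energies: barriers are counted from the minimum at the reactant end of the path; unless something else is named they are given in electronic energy, in the gas phase, at B3LYP-D3(BJ)/def2-SVP.

How high is the barrier, and how does the number depend on the level? The calculation gives the answer level by level: on the geometries optimised at B3LYP-D3(BJ)/def2-SVP, the saddle point's and those of the minima on both sides, the barrier in electronic energy above the minimum at the reactant end of the path in the gas phase comes to 38.3 kcal/mol at B3LYP/def2-SVP, 35.8 kcal/mol at ωB97M-V/def2-TZVP and 37.5 kcal/mol at B3LYP-D3(BJ)/def2-SVP.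

What about the energy of the ring against the open chain? At the geometry's own level the calculation gives a reaction energy of 13.3 kcal/mol in electronic energy between the minima at the two ends of the path at B3LYP-D3(BJ)/def2-SVP in the gas phase. The same functional taken alone yields a reaction energy of 14.4 kcal/mol in electronic energy between the minima at the two ends of the path at B3LYP/def2-SVP//B3LYP-D3(BJ)/def2-SVP in the gas phase. The other functional with its own basis set yields a reaction energy of 6.4 kcal/mol in electronic energy between the minima at the two ends of the path at ωB97M-V/def2-TZVP//B3LYP-D3(BJ)/def2-SVP in the gas phase.

How does the barrier move against the geometry's own level? For the same functional and basis set, going from B3LYP-D3(BJ)/def2-SVP to B3LYP/def2-SVP//B3LYP-D3(BJ)/def2-SVP, in electronic energy in the gas phase, moves the barrier, counted from the minimum at the reactant end of the path, by 0.9 kcal/mol, which counts as about the same. For the other functional, going from B3LYP-D3(BJ)/def2-SVP to ωB97M-V/def2-TZVP//B3LYP-D3(BJ)/def2-SVP, in electronic energy in the gas phase, lowers the barrier, counted from the minimum at the reactant end of the path, by 1.6 kcal/mol.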